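How high is the barrier of this step, and which number should I quote for it?

Let us read the drawing before any energy: `O=[C:9]1[CH:2]=[CH:8][C@@:1]1(F)C(F)(F)F>>O=[C:9]=[CH:2]/[CH:8]=[C:1](/F)C(F)(F)F`. C1 carries a fluorine atom and a trifluoromethyl group. It is bonded to the carbonyl carbon C9 and to the ring carbon C8. C2 and C8 each carry one hydrogen, and C2 is bonded to C9. As drawn, C9-C1 breaks, C8-C1 rises to a double bond, C2-C8 drops to a single bond and C9-C2 rises to a double bond. As drawn, from left to right, this step is an electrocyclic ring opening of a cyclobutenone to a vinylketene.

The forecaster reasoned that a cumulated double bond would repay the lost carbon-carbon single bond poorly. The bare ring was expected to open about thermoneutrally or slightly uphill. The forecaster thought that fluorine would sit more comfortably on a tetrahedral carbon than on a trigonal one. The trifluoromethyl group was expected to disfavour an alkene carbon as well. The forecaster concluded that both effects would place the product above the reactant. The forecaster reasoned that both effects would raise the barrier too, since the transition state would already carry much double-bond character at C1.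

Now we need an energy, and what follows is electronic energy at ωB97M-V/def2-TZVP on geometries from B3LYP-D3(BJ)/def2-SVP in the gas phase wherever nothing else is named, with each barrier counted from the reactant at its lowest located minimum. The calculation arrives at a barrier in electronic energy above the reactant at its lowest located minimum at ωB97M-V/def2-TZVP//B3LYP-D3(BJ)/def2-SVP in the gas phase that comes to 26.4 kcal/mol. The blind forecast of 33.0 kcal/mol for the barrier in electronic energy above the reactant at its lowest located minimum at ωB97M-V/def2-TZVP//B3LYP-D3(BJ)/def2-SVP in the gas phase came out 6.6 kcal/mol too high.

That is the bare electronic figure, and the other kinds of energy come next. With zero-point energy included, the step shows a barrier in electronic energy with zero-point energy above the reactant at its lowest located minimum at ωB97M-V/def2-TZVP//B3LYP-D3(BJ)/def2-SVP in the gas phase that comes to 24.9 kcal/mol. Enthalpy comes next, with a barrier in enthalpy above the reactant at its lowest located minimum at ωB97M-V/def2-TZVP//B3LYP-D3(BJ)/def2-SVP in the gas phase that comes to 24.8 kcal/mol. With the low modes treated separately, the step has a barrier in free energy (low modes after Grimme, 1 atm) above the reactant at its lowest located minimum at ωB97M-V/def2-TZVP//B3LYP-D3(BJ)/def2-SVP in the gas phase that comes to 24.9 kcal/mol.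

The standard state of a free energy for a dissolved species is the reference concentration at which that species is counted, a molar one in place of the reference pressure of a gas. On that footing the low-mode treatment gives a barrier in free energy (low modes after Grimme, 1 M) above the reactant at its lowest located minimum at ωB97M-V/def2-TZVP//B3LYP-D3(BJ)/def2-SVP in the gas phase that comes to 24.9 kcal/mol.

The same geometries can also be rescored. On the geometries optimised at B3LYP-D3(BJ)/def2-SVP, the saddle point's and those of the minima on both sides, the barrier in electronic energy above the reactant at its lowest located minimum in the gas phase comes to 22.6 kcal/mol at B3LYP-D3(BJ)/def2-SVP, 22.8 kcal/mol at B3LYP-D3(BJ)/6-31G(d), 25.4 kcal/mol at PBE0-D3(BJ)/def2-SVP, 26.9 kcal/mol at ωB97X-D/def2-TZVP and 26.4 kcal/mol at ωB97M-V/def2-TZVP. Set against B3LYP-D3(BJ)/def2-SVP, PBE0-D3(BJ)/def2-SVP//B3LYP-D3(BJ)/def2-SVP raises the barrier, counted from the reactant at its lowest located minimum, by 2.9 kcal/mol, both in electronic energy in the gas phase.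

A continuum medium comes last. Going from the gas phase to the SMD (solvation model based on density) continuum model of acetonitrile at B3LYP-D3(BJ)/def2-SVP, in electronic energy, raises the barrier, counted from the reactant at its lowest located minimum, by 1.1 kcal/mol.

Now for where the step leads. The step ends with a -0.3 kcal/mol reaction energy in electronic energy between the minima at the two ends of the path at ωB97M-V/def2-TZVP//B3LYP-D3(BJ)/def2-SVP in the gas phase. The two sides show a -2.3 kcal/mol reaction energy in electronic energy between the separate, relaxed molecules of the two sides at ωB97M-V/def2-TZVP//B3LYP-D3(BJ)/def2-SVP in the gas phase. The blind forecast of 7.0 kcal/mol for the reaction energy in electronic energy between the separate, relaxed molecules of the two sides at ωB97M-V/def2-TZVP//B3LYP-D3(BJ)/def2-SVP in the gas phase came out 9.3 kcal/mol too high.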